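Start with what you can read off the drawing: `CCOc1ccc[n:7]c1.C/C=C/[CH2:8][Br:2]>>C/C=C/[CH2:8][n+:7]1cccc(OCC)c1.[Br-:2]`. N7 sits in a six-membered ring with a ring carbon on either side, and an ethoxy group stands on the next ring carbon beyond one of them. C8 is a methylene carbon carrying Br2. Its other neighbour is a carbon of a double bond whose far end bears a methyl group. Which bonds must change? N7-C8 forms and C8-Br2 breaks, which leaves a positive charge on N7 and a bromide ion. The step drawn here, read from left to right, is a Menshutkin-type alkylation of an azine at nitrogen by an alkyl halide.

What would a forecaster expect from these structures alone? The forecaster reasoned that the double bond next to C8 would spread the partial positive charge building up there and so lower the barrier. It judged bromide a well-stabilised leaving group. It also expected easy access to the methylene carbon C8. The forecaster expected the overall reaction to be downhill but only moderately so. It reasoned that the separating charges should stay costly in a polar medium, and it mistakenly thought the new N7-C8 bond somewhat weaker than the broken C8-Br2 bond, though such a C-N bond is the stronger of the two.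

So how high is the saddle point? The level is ωB97M-V/def2-TZVP//B3LYP-D3(BJ)/ma-def2-SVP (with p functions on hydrogen) in a conductor-like polarizable continuum model of acetonitrile and the energies are given in electronic energy, unless something else is named; a barrier is counted from the separated molecules; the geometries were optimised in that medium too. Taken that way, the calculation gives a barrier of 12.6 kcal/mol in electronic energy above the separated molecules at ωB97M-V/def2-TZVP//B3LYP-D3(BJ)/ma-def2-SVP (with p functions on hydrogen) in a conductor-like polarizable continuum model of acetonitrile. The blind forecast of 19.0 kcal/mol for the barrier in electronic energy above the separated molecules at ωB97M-V/def2-TZVP//B3LYP-D3(BJ)/ma-def2-SVP (with p functions on hydrogen) in a conductor-like polarizable continuum model of acetonitrile was 6.4 kcal/mol too high.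

That figure is one barrier among several for the same saddle point. What happens when you leave the bare electronic energy? Zero-point energy brings you to a barrier of 12.9 kcal/mol in electronic energy with zero-point energy above the separated molecules at ωB97M-V/def2-TZVP//B3LYP-D3(BJ)/ma-def2-SVP (with p functions on hydrogen) in a conductor-like polarizable continuum model of acetonitrile. The enthalpy stage gives a barrier of 13.2 kcal/mol in enthalpy above the separated molecules at ωB97M-V/def2-TZVP//B3LYP-D3(BJ)/ma-def2-SVP (with p functions on hydrogen) in a conductor-like polarizable continuum model of acetonitrile.

Now for the quantity most people mean. It is the activation term that enters a rate expression, the cost of reaching the saddle point at a given temperature and standard state.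

The harmonic treatment yields a barrier of 23.7 kcal/mol in free energy (harmonic, 1 atm) above the separated molecules at ωB97M-V/def2-TZVP//B3LYP-D3(BJ)/ma-def2-SVP (with p functions on hydrogen) in a conductor-like polarizable continuum model of acetonitrile. Treat the low modes after Grimme and you arrive at a barrier of 25.6 kcal/mol in free energy (low modes after Grimme, 1 atm) above the separated molecules at ωB97M-V/def2-TZVP//B3LYP-D3(BJ)/ma-def2-SVP (with p functions on hydrogen) in a conductor-like polarizable continuum model of acetonitrile. Change the standard state and the harmonic figure becomes a barrier of 21.8 kcal/mol in free energy (harmonic, 1 M) above the separated molecules at ωB97M-V/def2-TZVP//B3LYP-D3(BJ)/ma-def2-SVP (with p functions on hydrogen) in a conductor-like polarizable continuum model of acetonitrile. With both changes in place, you have a barrier of 23.7 kcal/mol in free energy (low modes after Grimme, 1 M) above the separated molecules at ωB97M-V/def2-TZVP//B3LYP-D3(BJ)/ma-def2-SVP (with p functions on hydrogen) in a conductor-like polarizable continuum model of acetonitrile.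

Now keep the geometries and change the functional: what do you get? With the saddle point and the minima on both sides kept as optimised at B3LYP-D3(BJ)/ma-def2-SVP (with p functions on hydrogen), the barrier in electronic energy above the separated molecules in a conductor-like polarizable continuum model of acetonitrile comes to 5.0 kcal/mol at B3LYP-D3(BJ)/ma-def2-SVP (with p functions on hydrogen), 13.6 kcal/mol at M06-2X/def2-TZVP, 10.3 kcal/mol at PBE0-D3(BJ)/def2-TZVP, 12.1 kcal/mol at ωB97X-D/def2-TZVP and 12.6 kcal/mol at ωB97M-V/def2-TZVP.

And where does the step lead? The path has a reaction energy in electronic energy between the minima at the two ends of the path at ωB97M-V/def2-TZVP//B3LYP-D3(BJ)/ma-def2-SVP (with p functions on hydrogen) in a conductor-like polarizable continuum model of acetonitrile that comes to -20.0 kcal/mol. Next comes a reaction energy in electronic energy between the minima at the two ends of the path at B3LYP-D3(BJ)/ma-def2-SVP (with p functions on hydrogen) in a conductor-like polarizable continuum model of acetonitrile that comes to -23.0 kcal/mol. You also find a reaction energy in electronic energy between the separate, relaxed molecules of the two sides at ωB97M-V/def2-TZVP//B3LYP-D3(BJ)/ma-def2-SVP (with p functions on hydrogen) in a conductor-like polarizable continuum model of acetonitrile that comes to -16.6 kcal/mol. The blind forecast of -10.0 kcal/mol for the reaction energy in electronic energy between the separate, relaxed molecules of the two sides at ωB97M-V/def2-TZVP//B3LYP-D3(BJ)/ma-def2-SVP (with p functions on hydrogen) in a conductor-like polarizable continuum model of acetonitrile was 6.6 kcal/mol too high.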